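`C/[N:8]=[N+:2](\C)[N-:7]C.C1[CH:3]=[CH:9]1`

The single change between the two structures is the group on N7: a methyl group in `C/[N:8]=[N+:2](\C)[N-:7]C`, a methoxycarbonyl group in `COC(=O)[N-:7]/[N+:2](C)=[N:8]/C`. Everything else is shared, including the second molecule, `[CH:9]1=[CH:3]C1`, and the methyl groups on N2 and N8. The two reactions are called here the methyl member and the methoxycarbonyl member. Each closes a ring across the chain N8, N2, N7. N8-C3 forms, N7-C9 forms, N8-N2 drops to a single bond and C3-C9 drops to a single bond. The transition state is endo in both members, with a ring of five reacting atoms. The varied group stands directly on N7, an atom that gains a bond in this step, and two bonds away from N8, the other end of the chain.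

What does this one exchange do to the barrier? And what does it do at N7, at C9, at N8 and at C3? For the energies, the level is ωB97M-V/def2-TZVP//B3LYP-D3(BJ)/def2-SVP in the gas phase and the energies are given in electronic energy, unless something else is named; a barrier is counted from the separated molecules. In the calculation, going from the methyl member to the methoxycarbonyl member lowers the barrier in electronic energy above the separated molecules at ωB97M-V/def2-TZVP//B3LYP-D3(BJ)/def2-SVP in the gas phase by 8.3 kcal/mol, from 12.7 kcal/mol to 4.4 kcal/mol.

Each transition state can now be read bond by bond, and the charges are IAO charges and the bond orders are of Wiberg's kind, in the IAO basis, at B3LYP-D3(BJ)/def2-SVP. The group stands on N7. The next bond to ask about is N7-C9. How does it stand beside N8-C3 in each member? N8-C3 and N7-C9 are about equally far along at the transition state of the methyl member, and at the transition state of the methoxycarbonyl member, N8-C3 and N7-C9 are about equally far along. How far have the two new bonds come in each case? Across the pair, the mean share of their change in bond order that the two forming bonds have made at the transition state of the methyl member, 33%, is larger than that at the transition state of the methoxycarbonyl member, 26%, and the transition state is early in both members. Two further features can be set aside in one sentence: the two members are about the same in the charge on C3 and the synchronicity, all at the transition state.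

The charges at the remaining reacting atoms set the members apart. At N7, the atom that carries the group, the charge on N7 at the transition state of the methyl member, -0.25 e, is more positive than that at the transition state of the methoxycarbonyl member, -0.29 e. At C9, the carbon that meets N7, the charge on C9 at the transition state of the methyl member, -0.18 e, is more negative than that at the transition state of the methoxycarbonyl member, -0.12 e. At N8, the other end of the chain, the charge on N8 at the transition state of the methyl member, -0.24 e, is more negative than that at the transition state of the methoxycarbonyl member, -0.20 e.

Where does the step end? For the two products, the reaction energy in electronic energy between the separate, relaxed molecules of the two sides at ωB97M-V/def2-TZVP//B3LYP-D3(BJ)/def2-SVP in the gas phase for the methyl member, -58.9 kcal/mol, is higher than that for the methoxycarbonyl member, -70.9 kcal/mol. Returning to the barriers, the barrier in electronic energy above the separated molecules at B3LYP-D3(BJ)/def2-SVP in the gas phase for the methyl member, 8.4 kcal/mol, is higher than that for the methoxycarbonyl member, -1.1 kcal/mol.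

Which charge at the transition state goes along with the barrier in this pair?

In this pair the lower barrier in electronic energy above the separated molecules at ωB97M-V/def2-TZVP//B3LYP-D3(BJ)/def2-SVP in the gas phase goes with the less negative charge on N8 at the transition state.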